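I start with the drawing and nothing else. The hydroxymethyl member is drawn as `Fc1ccc([N:1]=[N+:4]=[N-:7])cc1.OC[C:9]#[CH:6]>>OC[c:9]1[n:7][n:4][n:1](-c2ccc(F)cc2)[cH:6]1`. On one side stands the azide `Fc1ccc([N:1]=[N+:4]=[N-:7])cc1`. N1 carries the fluorophenyl ring, N4 sits in the middle of the chain of three nitrogens with the formal positive charge, and N7 sits at the free end with the formal negative charge. On the other side stands the alkyne `OC[C:9]#[CH:6]`. C6 carries one hydrogen, C9 carries the hydroxymethyl group, and C6-C9 is drawn as a triple bond.

The azide stays the same in all four members. The alkyne is what changes. The ethyl member brings `CC[C:9]#[CH:6]`, the ethoxy member brings `CCO[C:9]#[CH:6]`, and the bromo member brings `Br[C:9]#[CH:6]`. In each one the varied group sits directly on C9, a reacting atom, and C6 keeps its hydrogen.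

What has to happen? The drawn product of the hydroxymethyl member is `OC[c:9]1[cH:6][n:1](-c2ccc(F)cc2)[n:4][n:7]1`. Two bonds form: N1-C6 and N7-C9. The product ring has five atoms: N1, N4, N7, C9 and C6. The fluorophenyl ring stays on N1. The varied group stays on C9, the ring carbon bonded to N7. The other products are drawn the same way: `CCc1cn(-c2ccc(F)cc2)nn1`, `CCOc1cn(-c2ccc(F)cc2)nn1` and `Fc1ccc(-n2cc(Br)nn2)cc1`. At the transition state of the hydroxymethyl member, the reacting atoms form a ring of five atoms.

Now I sort the members by the atom bonded to C9. In the hydroxymethyl and ethyl members it is a carbon, a methylene in each case. That methylene carries a hydroxyl group in one member and a methyl group in the other. In the ethoxy member it is an oxygen, and that oxygen carries a two-carbon chain. In the bromo member it is a bromine atom, with nothing beyond it. That makes three kinds of atom on C9: carbon, oxygen and bromine. The hydroxymethyl group has an oxygen as well, but that oxygen stands one atom out, on the methylene. The ethoxy oxygen stands on C9 itself.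

I have three open questions. How high is the climb for each member? How far have the two new bonds come at the transition state, and how evenly? Does the reaction energy change from member to member along with the climb?

I need energies now, and I fix their meaning once. Unless something else is named, an energy here is an electronic energy at ωB97M-V/def2-TZVP on geometries from B3LYP-D3(BJ)/def2-SVP in the gas phase and a barrier is counted from the separated molecules.

How high is each climb? In rising order of the barrier in electronic energy above the separated molecules at ωB97M-V/def2-TZVP//B3LYP-D3(BJ)/def2-SVP in the gas phase: the hydroxymethyl member, 18.6 kcal/mol; the ethyl member, 20.3 kcal/mol, and the bromo member, 20.7 kcal/mol, about the same; the ethoxy member, 22.6 kcal/mol. The spread across the series comes out as a range of 4.0 kcal/mol between the lowest and the highest value of the barrier in electronic energy above the separated molecules at ωB97M-V/def2-TZVP//B3LYP-D3(BJ)/def2-SVP in the gas phase in the series. A second spread stands beside it, a range of 3.6 kcal/mol between the lowest and the highest value of the barrier in electronic energy above the separated molecules at B3LYP-D3(BJ)/def2-SVP in the gas phase in the series.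

Next I turn to the bonds at the transition state, and I need a scale for them. Here, the bond orders are of Wiberg's kind, in the IAO basis, at B3LYP-D3(BJ)/def2-SVP. Where on the path does the saddle point sit? The transition state is early in all four members.

Which of the two new bonds has come further in each member? I begin with a carbon on C9. N1-C6 stands at 22% of its change in bond order at the transition state of the hydroxymethyl member, and N7-C9 stands at 23% of its change in bond order. The verdict for that member is plain: N7-C9 and N1-C6 are about equally far along at the transition state of the hydroxymethyl member. The ethyl member is the other one with a carbon on C9. There, on average the two forming bonds stand at 22% of their change in bond order at the transition state of the ethyl member. At the transition state of the ethyl member, N7-C9 and N1-C6 are about equally far along.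

Now I look at the oxygen on C9. N1-C6 stands at 22% of its change in bond order at the transition state of the ethoxy member, and N7-C9 stands at 20% of its change in bond order. N1-C6 and N7-C9 are about equally far along at the transition state of the ethoxy member. Then I look at the bromine on C9. Here, on average the two forming bonds stand at 21% of their change in bond order at the transition state of the bromo member. At the transition state of the bromo member, N1-C6 and N7-C9 are about equally far along.

How evenly do the two new bonds come in? The pair with a carbon on C9 shows a synchronicity of 0.98 at the transition state of the hydroxymethyl member and a synchronicity of 0.96 at the transition state of the ethyl member. The remaining pair shows a synchronicity of 0.96 at the transition state of the ethoxy member and a synchronicity of 0.98 at the transition state of the bromo member.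

Now the reaction energies. In rising order of the reaction energy in electronic energy between the separate, relaxed molecules of the two sides at ωB97M-V/def2-TZVP//B3LYP-D3(BJ)/def2-SVP in the gas phase: the ethoxy member, -79.4 kcal/mol; the bromo member, -75.5 kcal/mol; the hydroxymethyl member, -73.6 kcal/mol; the ethyl member, -71.6 kcal/mol.

Does the reaction energy go along with the barrier here?

Among the four members, in four of the five pairs that differ in both, the lower barrier in electronic energy above the separated molecules at ωB97M-V/def2-TZVP//B3LYP-D3(BJ)/def2-SVP in the gas phase goes with the higher reaction energy between the separate, relaxed molecules of the two sides, in the other one with the lower.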